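How high is the barrier of the step `Cl[C:3]1=[CH:6][CH:1]=[CH:9]CC1.O=[N+]([O-])[C:8]#[C:2]C(F)(F)F>>O=[N+]([O-])[C:8]1=[C:2](C(F)(F)F)[C@@:3]2(Cl)CC[C@@H:9]1[CH:1]=[CH:6]2`, how long are its two forming bonds at the transition state, and where on the path does that transition state stand?

The forecaster could see the structures, the bonds that change, the level and the medium; it could see no number from the calculation. As drawn, from left to right, this step is a Diels-Alder reaction with an alkyne as the dienophile. Partner A is `Cl[C:3]1=[CH:6][CH:1]=[CH:9]CC1`, which bears C1, C3, C6 and C9, and partner B is `O=[N+]([O-])[C:8]#[C:2]C(F)(F)F`, which bears C2 and C8. Partner A is a ring of six carbons with a chlorine on C3, and its drawn double bonds are C3-C6 and C1-C9. Partner B carries a nitro group on C8 and a trifluoromethyl group on C2. Two bonds form, C3-C2 and C9-C8. A new ring closes through C3, C6, C1, C9, C8 and C2. C6-C1 rises to a double bond, while C3-C6 and C1-C9 drop to single bonds. C2-C8, drawn triple on the left, is drawn double on the right.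

From these structures the forecaster reasoned that partner B would be a strongly electron-poor alkyne. It reasoned that the chlorine on partner A would make the diene the electron-rich side. The forecaster expected this strong acceptor to ease the climb, and it judged that a diene locked in its ring would cost no conformational energy. The forecaster expected the two forming bonds to differ in length. It reasoned that C9 would meet C8 readily as an unsubstituted end of the diene. It reasoned that C3 would approach C2 less readily with chlorine on the one and the trifluoromethyl group on the other. It thought that the nitro group on C8 would draw C9 in, a mistaken premise, since a nitro group makes the far alkyne carbon, here C2, the electrophilic one. The forecaster expected C9-C8 to be the shorter bond at the transition state, and it expected C3-C2 to stay the more stretched one. The forecaster reasoned that a strongly exothermic step should have a transition state that looks like the reactants. It concluded that the transition state would be early.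

The calculation locates a saddle point with a single imaginary frequency of 306i cm-1, and the path has a single stage. At the chlorine-bearing carbon the saddle point has C3-C2 at 2.55 Å at the transition state. The forecast of 2.45 Å for C3-C2 was 0.10 Å too short, which counts as a hit. At the opposite end of the diene the optimised structure has C9-C8 at 2.23 Å. The forecast of 2.15 Å for C9-C8 was 0.08 Å too short, which counts as a hit. The path ends with C3-C2 at 1.54 Å at the product end of the path and C9-C8 at 1.51 Å.

Charges are IAO charges and bond orders are Wiberg bond orders in the IAO basis, at B3LYP-D3(BJ)/def2-SVP. The saddle point holds C3-C2 with a bond order of 0.18 at the transition state and C9-C8 with a bond order of 0.27. Along the diene chain it has C6-C1 with a bond order of 1.29, C3-C6 with a bond order of 1.54 and C1-C9 with a bond order of 1.53. The alkyne carbons share C2-C8 with a bond order of 2.42. Counted between the two ends of the path, C3-C2 has made 19% of its change in bond order, and C9-C8 has made 27% of its change in bond order. On average the two forming bonds stand at 23% of their change in bond order, with a synchronicity of 0.82 at the transition state. The blind forecast that the transition state would be early holds: the saddle point is early.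

Between the partners, partner A has given up 0.26 e of charge at the transition state, and partner B has taken up 0.26 e of charge at the transition state. For the frontier orbitals, the gap from the HOMO of partner A to the LUMO of partner B at B3LYP-D3(BJ)/def2-SVP, 2.2 eV, is smaller than the gap from the HOMO of partner B to the LUMO of partner A at B3LYP-D3(BJ)/def2-SVP, 7.9 eV.

What remains is the height of the climb. What follows is electronic energy at ωB97M-V/def2-TZVP on geometries from B3LYP-D3(BJ)/def2-SVP in the gas phase, with each barrier counted from the separated molecules, wherever nothing else is named. On the cost of bending the partners, the electronic distortion energy of partner A at B3LYP-D3(BJ)/def2-SVP in the gas phase, 11.8 kcal/mol, is smaller than that of partner B, 13.4 kcal/mol. The distorted partners then meet with an electronic interaction energy of -22.5 kcal/mol between the two distorted partners at the transition state at B3LYP-D3(BJ)/def2-SVP in the gas phase. Across the whole step the calculation has a reaction energy that comes to -69.2 kcal/mol in electronic energy between the separate, relaxed molecules of the two sides at ωB97M-V/def2-TZVP//B3LYP-D3(BJ)/def2-SVP in the gas phase. On the geometries optimised at B3LYP-D3(BJ)/def2-SVP, the saddle point's and those of the minima on both sides, the barrier in electronic energy above the separated molecules in the gas phase comes to 2.6 kcal/mol at B3LYP-D3(BJ)/def2-SVP, 2.8 kcal/mol at B3LYP-D3(BJ)/6-31G(d), 8.3 kcal/mol at ωB97X-D/def2-SVP, 12.4 kcal/mol at ωB97X-D/def2-TZVP and 9.5 kcal/mol at ωB97M-V/def2-TZVP. The blind forecast of 12.0 kcal/mol for the barrier in electronic energy above the separated molecules at ωB97M-V/def2-TZVP//B3LYP-D3(BJ)/def2-SVP in the gas phase was 2.5 kcal/mol too high.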